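`C=[C:1]([N:6]=[CH2:4])[C:9](C)=O`

Which bonds have to be made and broken among C1, C4, N6 and C9 in `C=[C:1]([N:6]=[CH2:4])[C:9](C)=O>>C=[C:1]1[N:6]([C:9](C)=O)[CH2:4]1`? A class here gathers steps in which the same bonds change; in this step a carbon-carbon bond forms, a carbon-nitrogen bond forms, a carbon-carbon bond breaks and a carbon-nitrogen double bond becomes a single bond; its fellow members are steps that start from one molecule, from a public data set, recomputed here. Membership goes by the changing bonds and by which of them share an atom, not by what else the molecule bears; the largest member has 10 non-hydrogen atoms. The starting molecule is an open chain with no ring in it. C1 carries a terminal methylene group through a carbon-carbon double bond, and it holds N6 and C9 by single bonds. N6 is joined by a double bond to C4, a methylene end with two hydrogens. C9 is a ketone carbon that carries a methyl group and a doubly bonded oxygen. In this step C9-C1 breaks and C9-N6 forms, and the acetyl group, C9 with its methyl and its oxygen, ends up on nitrogen. C1-C4 forms in the same step, and C4-N6 drops to a single bond. At the saddle point the reacting atoms form a ring of four atoms. What is new in the product is a three-membered ring of C1, C4 and N6. N6 now bears the acetyl group as an amide nitrogen, C1 bears the methylene group outside the ring, and C4 is a ring methylene. Geometries from B3LYP-D3(BJ)/def2-SVP; on them electronic energies in the gas phase, barriers from the minimum at the reactant end of the path. Between M06-2X/def2-TZVP and ωB97M-V/def2-TZVP this step's barrier moves by +2.2 kcal/mol: from 80.6 kcal/mol to 82.8 kcal/mol. Among the 101 steps of its class computed alike the median move is +0.7 kcal/mol; between -1.2 kcal/mol and +2.2 kcal/mol lie eight of ten: this step lies at the upper edge of that span. A median move of +0.7 kcal/mol is less than the scatter around it: the allowance counts for more than the median; for a next step of this class computed alike, add the class's median to its barrier at M06-2X/def2-TZVP and allow 1.9 kcal/mol either way for the barrier at ωB97M-V/def2-TZVP: it held in eight of ten or more of these steps. This step's own barriers, 80.6 kcal/mol at M06-2X/def2-TZVP and 82.8 kcal/mol at ωB97M-V/def2-TZVP, differ by 2.2 kcal/mol; with the median added the sum reads 81.3 kcal/mol and misses by 1.5 kcal/mol: within the allowance. The 101 steps counted include this step.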